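`CC(C)[C:6]#[N+:1][O-:2].C/[CH:5]=[CH:8]/C`

In this pair the structures as drawn already fix the setting. `CC(C)[C:6]#[N+:1][O-:2]` offers a chain of C6, N1 and O2, with an isopropyl group on C6, and it meets an alkene whose two carbons are C5 and C8. The alkene is `C/[CH:5]=[CH:8]/C` in the methyl member and `C/[CH:8]=[CH:5]/C(F)(F)F` in the trifluoromethyl member. C8 carries a methyl group in both reactions; C5 carries the group that varies. Nothing else differs between the two reactions. For the methyl member the whole change reads `CC(C)[C:6]#[N+:1][O-:2].C/[CH:5]=[CH:8]/C>>CC(C)[C:6]1=[N:1][O:2][C@H:8](C)[C@H:5]1C`. C6-C5 forms and O2-C8 forms, C5-C8 drops to a single bond, C6-N1 drops to a double bond, and the product holds a five-membered ring. The varied group stands directly on an atom that gains a bond, and next to C8, the atom that gains the other one.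

Three questions are open. How high is the barrier in each member? What does the new bond at C5 look like at each transition state? And what of the new bond at C8, one atom away from the group?

Energies are given in electronic energy at ωB97M-V/def2-TZVP//B3LYP-D3(BJ)/def2-SVP in the gas phase, unless something else is named, and a barrier is counted from the separated molecules. In the calculation, from the methyl member to the trifluoromethyl member the barrier in electronic energy above the separated molecules at ωB97M-V/def2-TZVP//B3LYP-D3(BJ)/def2-SVP in the gas phase goes down by 3.2 kcal/mol, from 14.6 kcal/mol to 11.4 kcal/mol.

Now the transition states, taken member beside member. In each, the reacting atoms form a ring of five atoms. The transition state is early in both members.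

The group sits on C5. The bond to look at next is C6-C5, the bond that this carbon gains. C6-C5 at the transition state of the trifluoromethyl member, 2.25 Å, is longer than that bond at the transition state of the methyl member, 2.20 Å. C8 stands one atom from the group and carries the same methyl group in both members. The other forming bond, O2-C8, comes up next. O2-C8 at the transition state of the methyl member, 2.37 Å, is longer than that bond at the transition state of the trifluoromethyl member, 2.23 Å.

Bond orders are Wiberg bond orders in the IAO basis, at B3LYP-D3(BJ)/def2-SVP. How far have the two forming bonds come? The mean share of their change in bond order that the two forming bonds have made at the transition state of the methyl member, 27%, and that at the transition state of the trifluoromethyl member, 28%, are about the same. How evenly do they change within each member? The synchronicity at the transition state of the trifluoromethyl member, 0.96, is larger than that at the transition state of the methyl member, 0.86.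

Where does the step end? The reaction energy in electronic energy between the separate, relaxed molecules of the two sides at ωB97M-V/def2-TZVP//B3LYP-D3(BJ)/def2-SVP in the gas phase for the methyl member, -49.5 kcal/mol, and that for the trifluoromethyl member, -49.9 kcal/mol, are about the same. A second pair of barriers stands beside the first: the barrier in electronic energy above the separated molecules at B3LYP-D3(BJ)/def2-SVP in the gas phase for the trifluoromethyl member, 6.1 kcal/mol, is lower than that for the methyl member, 10.0 kcal/mol.

Does the O2-C8 distance at the transition state go along with the barrier here?

In this pair the lower barrier in electronic energy above the separated molecules at ωB97M-V/def2-TZVP//B3LYP-D3(BJ)/def2-SVP in the gas phase goes with the shorter O2-C8 distance at the transition state.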